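In the reaction `C[C:6]1=[CH:8][CH2:5][C:10](c2ccc(C#N)cc2)=[CH:3][CH2:4]1>>C[c:6]1[cH:8][cH:5][c:10](-c2ccc(C#N)cc2)[cH:3][cH:4]1.[H][H]`, the six-membered carbon ring of the reactant carries a methyl group on C6 and an aryl group on C10, and this aryl group is a benzene ring with a cyano group para to its bond to C10. The step drawn here, read from left to right, is a loss of dihydrogen from a cyclohexa-1,4-diene to an arene. Read round the ring of the reactant, the atoms stand in the sequence C6, C8, C5, C10, C3, C4, and C4 is bonded back to C6. The two double bonds as drawn are C8-C6 and C3-C10. C5 and C4 are the two methylene carbons, and they stand para to each other. C5 bears H5 and a second, unnamed hydrogen; C4 bears H4 and likewise a second, unnamed hydrogen. C8 and C3 each bear one hydrogen. C5 lies between C8 and the aryl-bearing C10, and C4 lies between C3 and the methyl-bearing C6. Each double bond therefore has one substituted end and one end with a hydrogen. No atom carries a formal charge on either side of the arrow. Two bonds break in this step, H5-C5 and C4-H4, and one bond forms, H5-H4. The two departing hydrogens come from two different carbons of the ring, and the new bond joins them as `[H][H]`. Within the ring, C5-C8, C5-C10, C6-C4 and C4-C3 gain double-bond character, and C8-C6 and C3-C10 become ring bonds of the arene. The product `C[c:6]1[cH:8][cH:5][c:10](-c2ccc(C#N)cc2)[cH:3][cH:4]1` holds a new benzene ring in which each former methylene carbon bears one hydrogen, and this ring is joined through C10 to the cyano-bearing benzene ring.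

B3LYP-D3(BJ)/def2-SVP for energies, geometries and harmonic frequencies alike, an ideal gas at 298.15 K and 1 atm; in this class one molecule passes through the saddle point, and barriers count from the reactant at its lowest located minimum. The Gibbs free energy of activation is the electronic barrier plus the changes in zero-point energy and thermal enthalpy, plus the entropy term, which is minus the temperature times the change in entropy. A correction of -4.0 kcal/mol leads from 46.4 kcal/mol in electronic energy to 42.4 kcal/mol in free energy. Four in five of 74 counted reactions of the class show a correction from -4.3 kcal/mol to -3.5 kcal/mol, median -4.0 kcal/mol; here it lies inside that range. For a further reaction of the class: its electronic barrier less 4.0 kcal/mol, margin 0.5 kcal/mol: enough in at least four of five counted reactions. Here: 46.4 kcal/mol less 4.0 kcal/mol leaves 42.4 kcal/mol, against 42.4 kcal/mol computed: 0.0 kcal/mol apart, inside the margin.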